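I read the drawing: `O=[C:4]=[C:5](F)F.CC[C:1]#[C:3]C1CCC1>>CC[C:1]1=[C:3](C2CCC2)[C:5](F)(F)[C:4]1=O`. I look at the reacting atoms one by one. C5 carries two fluorines. C4 carries the oxygen, and C4 is joined to C5 by a double bond. C3 carries the cyclobutyl ring. C1 carries the ethyl group. C1 and C3 are the two ends of a triple bond.

Now the bonds. C5-C3 forms. C4-C1 forms. C5-C4 drops to a single bond. C1-C3 is triple on the left and double on the right. The product holds a new ring of four carbons, with the oxygen outside it on C4.

The step drawn here, read from left to right, is a [2+2] cycloaddition of a ketene with an alkyne to a cyclobutenone.

I fix the structures next. The saddle point and the minima on both sides were optimised at B3LYP-D3(BJ)/def2-SVP. Every other level here is a single point on those same structures. I have three questions. How high is the barrier at the geometry's own level? What does each other level give for this one saddle point? How far does each of those values stand from the geometry's own value?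

Unless the sentence names something else, read every energy as electronic energy at B3LYP-D3(BJ)/def2-SVP in the gas phase and every barrier as measured from the complex of the two partners.

I begin with the geometry's own level, and I commit to it as my reference: the calculation gives a 4.2 kcal/mol barrier at B3LYP-D3(BJ)/def2-SVP in the gas phase, in electronic energy, above the complex of the two partners. I keep the same functional name and remove the dispersion term from the level, which brings a 6.0 kcal/mol barrier at B3LYP/def2-SVP//B3LYP-D3(BJ)/def2-SVP in the gas phase, in electronic energy, above the complex of the two partners. Two levels share another functional and differ in basis set. One of them returns a 5.1 kcal/mol barrier at M06-2X/6-31G(d)//B3LYP-D3(BJ)/def2-SVP in the gas phase, in electronic energy, above the complex of the two partners. The other returns a 5.0 kcal/mol barrier at M06-2X/6-311+G(d,p)//B3LYP-D3(BJ)/def2-SVP in the gas phase, in electronic energy, above the complex of the two partners. One level remains, and its single point comes to a 6.1 kcal/mol barrier at ωB97X-D/def2-TZVP//B3LYP-D3(BJ)/def2-SVP in the gas phase, in electronic energy, above the complex of the two partners.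

Now I turn to the two ends of the path, in the same order of levels. I start from my reference, a -68.6 kcal/mol reaction energy at B3LYP-D3(BJ)/def2-SVP in the gas phase, in electronic energy, between the minima at the two ends of the path. Next comes a -66.7 kcal/mol reaction energy at B3LYP/def2-SVP//B3LYP-D3(BJ)/def2-SVP in the gas phase, in electronic energy, between the minima at the two ends of the path. The pair with the shared functional brings a -70.9 kcal/mol reaction energy at M06-2X/6-31G(d)//B3LYP-D3(BJ)/def2-SVP in the gas phase, in electronic energy, between the minima at the two ends of the path. Its partner level brings a -68.2 kcal/mol reaction energy at M06-2X/6-311+G(d,p)//B3LYP-D3(BJ)/def2-SVP in the gas phase, in electronic energy, between the minima at the two ends of the path. The series ends with a -72.1 kcal/mol reaction energy at ωB97X-D/def2-TZVP//B3LYP-D3(BJ)/def2-SVP in the gas phase, in electronic energy, between the minima at the two ends of the path.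

That leaves my third question, and I go back to the barriers. I take them one level at a time, each against the reference. From B3LYP-D3(BJ)/def2-SVP to B3LYP/def2-SVP//B3LYP-D3(BJ)/def2-SVP the barrier, counted from the complex of the two partners, rises by 1.8 kcal/mol; both barriers are in electronic energy in the gas phase. I move on to the pair. From B3LYP-D3(BJ)/def2-SVP to M06-2X/6-31G(d)//B3LYP-D3(BJ)/def2-SVP the barrier, counted from the complex of the two partners, moves by 0.9 kcal/mol: the two values count as about the same; both barriers are in electronic energy in the gas phase. For the second basis set of that pair, from B3LYP-D3(BJ)/def2-SVP to M06-2X/6-311+G(d,p)//B3LYP-D3(BJ)/def2-SVP the barrier, counted from the complex of the two partners, moves by 0.8 kcal/mol: the two values count as about the same; both barriers are in electronic energy in the gas phase. One level is left to place. From B3LYP-D3(BJ)/def2-SVP to ωB97X-D/def2-TZVP//B3LYP-D3(BJ)/def2-SVP the barrier, counted from the complex of the two partners, rises by 1.9 kcal/mol; both barriers are in electronic energy in the gas phase.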